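The same atoms keep the same partners on both sides of this step, the methoxy group and the oxolanyl ether stay on their benzene ring, and the stereocentre in the oxolane keeps its hand: `COc1ccc(C2=[N:5][n:1]3c(n[n:6][c:3]3-[c:10]3[cH:7]ccc[c:9]3[C:8](F)(F)[F:4])SC2)cc1O[C@@H]1CCOC1`. You asked what actually moves in this molecule. No bond forms or breaks: this is a turn around the bond between two aromatic rings, through the plane. The bond in question is C3-C10, which joins a carbon of the triazole to the benzene ring carrying the fluorinated group. The far end of the molecule, with its sulfur-bearing fused ring and the second benzene ring, rides along as a passenger. A neural network potential named OrbMol v2 provided both geometries and energies. Now read the four neighbours that flank the turning bond. Around C3-C10, N1 belongs to a fused ring, N6 is bare, C9 bears a trifluoromethyl group and C7 bears a hydrogen. Look one atom further out as well: N5 is bonded to N1 and carries the imine link of the fused ring, while F4 is one of the fluorines on C8.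

The drawing leaves several things open. Which edge of the triazole passes which edge of the benzene ring? How far does the turn travel? Does the trifluoromethyl group sit still meanwhile? Which atoms meet on each edge? What does the passage cost?

Take the shape first. At the saddle point N1 faces C7 and N6 faces C9. The twist of one ring against the other is about 55° at the start, 4° in the transition structure and about 75° at the end. At the saddle point the dihedral angle N1-C3-C10-C9 comes to -174°. C9-C8 turns as well on the way.

Next, look along both edges at the moment the rings line up. On the edge where N1 faces C7, the closest contact at the transition state is N5···H7 at 2.12 Å. Where N6 passes C9, the nearest approach is N6···F4 at 2.71 Å.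

Then check the hinge itself. C3-C10 is 1.47 Å at the start, 1.48 Å at the saddle point and 1.48 Å at the end. At the saddle point the angle C3-C10-C7 comes to 119°; it is 117° at the start and 119° at the end. The potential mimics ωB97M-V in def2-TZVPD.

Now turn to the energies, taking each point in order along the path. Barriers start from the first minimum, as gas-phase electronic energy. The passage from the start to the saddle point costs an 8.6 kcal/mol barrier. One starting conformer underlies the barrier. The second minimum sits 2.2 kcal/mol above the first. From the end, the ring faces a return barrier of 6.4 kcal/mol. The drawing offers the opposite pairing of edges too. The passage with N1 facing C9 was not computed.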